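The forecaster could see the two structures, the bonds that change, the level and the medium; it saw no energy, length, bond order or charge from the calculation. The reaction as drawn is `CC(C)(C)[C:6](/[CH:1]=[C:9](/C)[O:7][CH:3]=O)=[O:4]>>CC(C)(C)/[C:6](=[CH:1]/[C:9](C)=[O:7])[O:4][CH:3]=O`. The step drawn here, read from left to right, is a 1,5-shift of an acyl group between the two oxygens of an enol ester of a 1,3-dicarbonyl compound.

In the reactant the formyl carbon C3 is bonded to O7, and O7 is attached to C9, which also bears the methyl group. C9 is joined to C1 by a double bond, and C1 is joined to C6, which carries the tert-butyl group and the carbonyl oxygen O4. In the product C3 is bonded to O4, and O7 is a carbonyl oxygen on C9. O4-C3 forms and O7-C3 breaks, both at C3. In the chain between the two oxygens, C6-C1 and C9-O7 rise to double bonds, while O4-C6 and C1-C9 drop to single bonds.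

The forecaster pictured O4 attacking C3 as the bond to O7 loosened. It reasoned that making and breaking a bond at one carbon would be coupled through the conjugated chain. The forecaster judged the two halves of the shift to be electronically so similar that the two carbon-oxygen distances should be nearly equal. It expected O4-C3 to be marginally the longer of the two because the migrating carbon would keep part of its planar character. The forecaster thought the tert-butyl end would leave O4 less room. The forecaster concluded that the transition state would be central. The forecaster argued that the ester would have to bend out of conjugation and that C3 would have to be forced toward a tetrahedral arrangement with no strong nucleophile to help. It thought a small formyl group should do little to bring the barrier down.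

Now the optimised structures. The two end structures have O7-C3 measuring 1.37 Å at the reactant end of the path and O4-C3 measuring 1.37 Å at the product end of the path. For the forming bond the calculation finds O4-C3 measuring 1.67 Å at the transition state, and the forecast of 1.95 Å for O4-C3 came out 0.28 Å too long. The breaking bond comes with O7-C3 measuring 1.67 Å; the forecast of 1.90 Å for O7-C3 came out 0.23 Å too long.

Bond orders describe the same structure from another side. The bond orders are of Wiberg's kind, in the IAO basis and the charges are IAO charges, at B3LYP-D3(BJ)/def2-SVP. Around C3 the saddle point has a bond order of 0.54 for O4-C3 at the transition state and a bond order of 0.54 for O7-C3. The chain between the two oxygens carries a bond order of 1.37 for C6-C1 and a bond order of 1.38 for C9-O7. Its other two bonds carry a bond order of 1.37 for O4-C6 and a bond order of 1.36 for C1-C9. O4-C3 has covered 52% of the way to its product bond order, and O7-C3 has covered 48% of the way to its product bond order. On average the two forming and breaking bonds stand at 50% of their change in bond order, with a synchronicity of 0.96 at the transition state. As to the place of the saddle point on the path, the blind forecast that the transition state would be central holds: the transition state is central. O4-C3 and O7-C3 are about equally far along at the transition state. The path runs in one stage.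

Among the charges, the calculation has O4 with a charge of -0.42 e at the reactant end of the path, O7 with a charge of -0.32 e and C3 with a charge of 0.42 e. Beside them stand O4 with a charge of -0.37 e at the transition state, O7 with a charge of -0.36 e and C3 with a charge of 0.42 e.

Energies come next. Unless something else is named, an energy here is an electronic energy at ωB97M-V/def2-TZVP on geometries from B3LYP-D3(BJ)/def2-SVP in the gas phase, and a barrier is counted from the reactant at its lowest located minimum. The shift itself carries a reaction energy of -0.6 kcal/mol in electronic energy between the separate, relaxed molecules of the two sides at ωB97M-V/def2-TZVP//B3LYP-D3(BJ)/def2-SVP in the gas phase. Going from the gas phase to the SMD (solvation model based on density) continuum model of toluene at B3LYP-D3(BJ)/def2-SVP, in electronic energy, moves the barrier, counted from the reactant at its lowest located minimum, by 0.4 kcal/mol, which counts as about the same. Going from the gas phase to the SMD (solvation model based on density) continuum model of acetonitrile at B3LYP-D3(BJ)/def2-SVP, in electronic energy, moves the barrier, counted from the reactant at its lowest located minimum, by 0.2 kcal/mol, which counts as about the same. For the height of the saddle point, on the geometries optimised at B3LYP-D3(BJ)/def2-SVP, the saddle point's and those of the minima on both sides, the barrier in electronic energy above the reactant at its lowest located minimum in the gas phase comes to 10.4 kcal/mol at B3LYP-D3(BJ)/def2-SVP, 9.4 kcal/mol at PBE0-D3(BJ)/def2-SVP, 8.8 kcal/mol at PBE0-D3(BJ)/def2-TZVP, 12.1 kcal/mol at ωB97X-D/def2-TZVP and 11.6 kcal/mol at ωB97M-V/def2-TZVP. The blind forecast of 27.0 kcal/mol for the barrier in electronic energy above the reactant at its lowest located minimum at ωB97M-V/def2-TZVP//B3LYP-D3(BJ)/def2-SVP in the gas phase came out 15.4 kcal/mol too high.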